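The forecaster could see the structures and the bonds that change; it could see no number of the calculation. On the page the reaction is `COC(=O)[C:6](S(C)(=O)=O)=[N+:9]=[N-:8].FC(F)(F)C[C:7]#[CH:3]>>COC(=O)[C@:6]1(S(C)(=O)=O)[N:9]=[N:8][CH:3]=[C:7]1CC(F)(F)F`. As drawn, from left to right, this step is a 1,3-dipolar cycloaddition of a diazo compound to an alkyne. Partner A is `COC(=O)[C:6](=[N+:9]=[N-:8])S(C)(=O)=O`, which bears C6, N8 and N9, and partner B is `[CH:3]#[C:7]CC(F)(F)F`, which bears C3 and C7.

What does the drawing itself say? C6 carries the ester group and the methylsulfonyl group, next to the diazo nitrogens N9 and N8. C3 is the terminal carbon of the triple bond, and C7 carries the trifluoroethyl group through a methylene carbon. C6-C7 and N8-C3 are the two new bonds. The product ring holds five atoms: C6, N9, N8, C3 and C7. In the drawn product N9-N8 and C7-C3 are double bonds and C6-N9 is a single bond.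

Which new bond would lead at the saddle point? The forecaster reasoned that the ester and the methylsulfonyl group left the dipole strongly electron-poor. It thought the reactivity of the dipole was governed by its empty orbital, concentrated on N8. It expected the filled orbital of the alkyne to be largest on C3. The forecaster concluded that N8-C3 should lead and should be noticeably shorter at the saddle point. It judged the C6-C7 contact doubly disfavoured by the groups on C6 and C7 and by small orbital coefficients at that end, and it expected that bond to lag well behind.

How high would the barrier be? The forecaster reasoned that the trifluoroethyl group withdrew electron density from the alkyne. It judged the pairing mismatched, with no strong donor-acceptor push. It expected this mismatch to push the barrier up.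

What would the saddle point look like? The forecaster pictured one new bond partly formed and the other still long. It concluded that the transition state should be central.

How many stages does the path have? The path has a single stage, and the saddle point has a single imaginary frequency of 481i cm-1. C6-C7 makes up 52% of the stretching of the two forming bonds in the imaginary mode, and N8-C3 makes up 48% of the stretching of the two forming bonds in the imaginary mode.

Now the distances. The optimised structure has a C6-C7 distance of 2.28 Å at the transition state. The forecast of 2.45 Å for C6-C7 is 0.17 Å longer than the calculated value. The other new bond comes out with an N8-C3 distance of 2.15 Å. The forecast of 2.15 Å for N8-C3 is exactly the calculated value and counts as a hit. The finished ring has a C6-C7 distance of 1.50 Å at the product end of the path and an N8-C3 distance of 1.42 Å.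

The next question needs a measure of bonding: the bond orders are of Wiberg's kind, in the IAO basis, at B3LYP-D3(BJ)/def2-SVP. How far have the bonds come? The calculation finds C6-C7 with a bond order of 0.29 at the transition state and N8-C3 with a bond order of 0.33. The other three bonds of the forming ring show C6-N9 with a bond order of 1.22, C7-C3 with a bond order of 2.51 and N9-N8 with a bond order of 2.28. C6-C7 has covered 28% of the way to its product bond order, and N8-C3 has covered 30% of the way to its product bond order. On average the two forming bonds stand at 29% of their change in bond order, with a synchronicity of 0.97 at the transition state. The blind forecast that the transition state would be central does not hold: the saddle point is early.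

What does the climb cost? For the energies, unless something else is named, an energy here is an electronic energy at ωB97M-V/def2-TZVP on geometries from B3LYP-D3(BJ)/def2-SVP in the gas phase, and a barrier is counted from the complex of the two partners. The electronic distortion energy of partner B at B3LYP-D3(BJ)/def2-SVP in the gas phase, 11.9 kcal/mol, is smaller than that of partner A, 24.1 kcal/mol. Against this stands an electronic interaction energy of -25.0 kcal/mol between the two distorted partners at the transition state at B3LYP-D3(BJ)/def2-SVP in the gas phase.

Which orbitals face each other across the narrower gap? The gap from the HOMO of partner A to the LUMO of partner B at B3LYP-D3(BJ)/def2-SVP, 8.0 eV, is larger than the gap from the HOMO of partner B to the LUMO of partner A at B3LYP-D3(BJ)/def2-SVP, 5.2 eV.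

For the whole step the calculation arrives at a reaction energy in electronic energy between the minima at the two ends of the path at ωB97M-V/def2-TZVP//B3LYP-D3(BJ)/def2-SVP in the gas phase that comes to -40.6 kcal/mol.

How high is the saddle point itself? In the calculation, on the geometries optimised at B3LYP-D3(BJ)/def2-SVP, the saddle point's and those of the minima on both sides, the barrier in electronic energy above the complex of the two partners in the gas phase comes to 23.9 kcal/mol at B3LYP-D3(BJ)/def2-SVP, 25.1 kcal/mol at B3LYP/6-31G(d), 27.3 kcal/mol at M06-2X/6-311+G(d,p), 27.6 kcal/mol at ωB97X-D/6-311+G(d,p) and 27.0 kcal/mol at ωB97M-V/def2-TZVP. The blind forecast of 21.0 kcal/mol for the barrier in electronic energy above the complex of the two partners at ωB97M-V/def2-TZVP//B3LYP-D3(BJ)/def2-SVP in the gas phase lies 6.0 kcal/mol under the calculated value.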